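What sits at the reacting atoms? In `FC(F)(F)[C:8]([CH:9]=[CH2:5])=[CH2:7].N#C[C:4]#[CH:3]>>N#C[C:4]1=[CH:3][CH2:7][C:8](C(F)(F)F)=[CH:9][CH2:5]1` the trifluoromethyl group stands on C8, next to the methylene end C7, and C9 links C8 to the other methylene end, C5. On the alkyne the cyano group stands on C4, and C3 carries a hydrogen. C5-C4 and C7-C3 are the bonds that must form, so a six-membered ring closes.

The step drawn here, read from left to right, is a Diels-Alder reaction with an alkyne as the dienophile.

What barrier should one look for? The forecaster reasoned that the cyano group would lower the empty orbital of the alkyne. It reasoned that the trifluoromethyl group on the diene would keep the orbital gap fairly wide. The forecaster expected a barrier somewhat above that of a simple diene with an activated alkene. It expected a strongly negative reaction energy, because the alkyne pi bond would be weak.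

What has to be fixed before any number means anything? The setting, unless another is named: electronic energy, ωB97M-V/def2-TZVP//B3LYP-D3(BJ)/def2-SVP, the gas phase, with a barrier measured from the separated molecules. The calculation gives an 18.9 kcal/mol barrier at ωB97M-V/def2-TZVP//B3LYP-D3(BJ)/def2-SVP in the gas phase, in electronic energy, above the separated molecules. The blind forecast of 22.0 kcal/mol for the barrier in electronic energy above the separated molecules at ωB97M-V/def2-TZVP//B3LYP-D3(BJ)/def2-SVP in the gas phase came out 3.1 kcal/mol too high.

Is that the only barrier worth quoting? Zero-point energy comes in first, with a 19.7 kcal/mol barrier at ωB97M-V/def2-TZVP//B3LYP-D3(BJ)/def2-SVP in the gas phase, in electronic energy with zero-point energy, above the separated molecules. Enthalpy then brings a 19.0 kcal/mol barrier at ωB97M-V/def2-TZVP//B3LYP-D3(BJ)/def2-SVP in the gas phase, in enthalpy, above the separated molecules. For free energy, the harmonic treatment yields a 30.2 kcal/mol barrier at ωB97M-V/def2-TZVP//B3LYP-D3(BJ)/def2-SVP in the gas phase, in free energy (harmonic, 1 atm), above the separated molecules.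

And what reference do these free energies stand on? The standard state of a free energy for dissolved molecules is the reference concentration at which every species is counted, and it can be stated as a gas pressure or as a molarity. On a molar footing the harmonic treatment has a 28.3 kcal/mol barrier at ωB97M-V/def2-TZVP//B3LYP-D3(BJ)/def2-SVP in the gas phase, in free energy (harmonic, 1 M), above the separated molecules. The Grimme treatment on that footing brings a 29.1 kcal/mol barrier at ωB97M-V/def2-TZVP//B3LYP-D3(BJ)/def2-SVP in the gas phase, in free energy (low modes after Grimme, 1 M), above the separated molecules.

Does the method matter once the geometries are fixed? Level after level on the same structures (the saddle point and the minima on both sides, from B3LYP-D3(BJ)/def2-SVP), the barrier in electronic energy above the separated molecules in the gas phase reads 12.6 kcal/mol at B3LYP-D3(BJ)/def2-SVP, 17.7 kcal/mol at M06-2X/6-311+G(d,p), 16.2 kcal/mol at M06-2X/6-31G(d), 10.9 kcal/mol at PBE0-D3(BJ)/def2-SVP and 18.9 kcal/mol at ωB97M-V/def2-TZVP.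

What does a surrounding medium do to the barrier? At B3LYP-D3(BJ)/def2-SVP, in electronic energy, the SMD (solvation model based on density) continuum model of acetonitrile in place of the gas phase lowers the barrier, counted from the separated molecules, by 1.9 kcal/mol.

Where does the step lead? The step has a reaction energy of -67.6 kcal/mol at ωB97M-V/def2-TZVP//B3LYP-D3(BJ)/def2-SVP in the gas phase, in electronic energy, between the minima at the two ends of the path. It also has a reaction energy of -70.6 kcal/mol at ωB97M-V/def2-TZVP//B3LYP-D3(BJ)/def2-SVP in the gas phase, in electronic energy, between the separate, relaxed molecules of the two sides. The blind forecast of -52.0 kcal/mol for the reaction energy in electronic energy between the separate, relaxed molecules of the two sides at ωB97M-V/def2-TZVP//B3LYP-D3(BJ)/def2-SVP in the gas phase came out 18.6 kcal/mol too high.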